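`C1COC([C@@H:1]([CH2:5][CH:2]=[CH2:9])[CH:3]=[CH2:8])O1>>C1COC(/[CH:1]=[CH:3]\[CH2:8][CH2:9][CH:2]=[CH2:5])O1`

`c1ccc(O[C@@H:1]([CH2:5][CH:2]=[CH2:9])[CH:3]=[CH2:8])cc1>>c1ccc(O/[CH:1]=[CH:3]\[CH2:8][CH2:9][CH:2]=[CH2:5])cc1`

Read from left to right, both reactions drawn here are of one class: each is a Cope rearrangement.

What stays the same in both reactions is the reacting chain of six carbons, running C9, C2, C5, C1, C3, C8, with a double bond at each end. The 1,3-dioxolan-2-yl member and the phenoxy member change the same bonds. C9-C8 forms between the two terminal methylene carbons, and C5-C1 breaks in the middle of the chain. C2-C5 rises to a double bond, and C1-C3 rises to a double bond. C9-C2 drops to a single bond, and C3-C8 drops to a single bond.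

The one group that is changed stands directly on C1, an end of the bond that breaks. In the 1,3-dioxolan-2-yl member, C1 carries a saturated ring of five atoms, joined through the ring carbon that lies between the two oxygen atoms. In the phenoxy member, C1 carries an oxygen atom that links it to a phenyl ring. Each product is an open chain with the group still on C1, which is now a carbon of the C1-C3 double bond, drawn cis. C8 and C9 are two linked methylene carbons, and C5 is the methylene end of a terminal double bond.

Which barrier is the lower is said only for gaps over 1.0 kcal/mol; the two barriers have one kind of zero: the reactant at its lowest located minimum; electronic energy and the level B3LYP-D3(BJ)/def2-SVP hold for every barrier here; each structure is the one optimised in the gas phase, and the solvent model is laid on it by a single point. The barriers in the gas phase are 34.2 kcal/mol for the 1,3-dioxolan-2-yl member and 31.3 kcal/mol for the phenoxy member; the phenoxy member's is the lower by 2.9 kcal/mol. In a conductor-like polarizable continuum model of acetonitrile one finds a barrier of 33.3 kcal/mol for the 1,3-dioxolan-2-yl member and of 31.4 kcal/mol for the phenoxy member; between the two lies a gap of 1.9 kcal/mol, the phenoxy member being the lower. The change from the gas phase to the conductor-like model of acetonitrile moves the 1,3-dioxolan-2-yl member's barrier by -0.9 kcal/mol and the phenoxy member's by +0.1 kcal/mol; the phenoxy member's barrier less the 1,3-dioxolan-2-yl member's makes a gap of -2.9 kcal/mol before the change and of -1.9 kcal/mol after, a move of 1.0 kcal/mol. Over 249 counted pairs, made of 192 reactions of this class, 0.2 kcal/mol is the median size of a barrier's move and 0.3 kcal/mol that of a gap's; eight of ten gaps move by 0.5 kcal/mol or less; where the gap is called in the gas phase, in 150 pairs, the order holds in the conductor-like model of acetonitrile in 144, turns in none and is too close to call in 6; this pair is one of those counted. Where a further pair of the class comes in, the gap in the conductor-like model of acetonitrile is usually found within 0.5 kcal/mol of the gap in the gas phase; a single barrier moves no further here than a gap: 0.2 kcal/mol in the median against 0.3 kcal/mol; how true the continuum model is lies outside these numbers. Here the gap moves by 1.0 kcal/mol and so lies beyond the 0.5 kcal/mol that eight of ten keep; the phenoxy member has the lower barrier in the gas phase and in the conductor-like model of acetonitrile alike: the order holds.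

How often such an estimate holds was counted on some computed cases of the class; for further cases it may hold less often.

On the same geometries the more reliable ωB97M-V/def2-TZVP gives gas-phase barriers of 39.4 kcal/mol for the 1,3-dioxolan-2-yl member and 38.4 kcal/mol for the phenoxy member. By those values the two barriers are too close to rank. In acetonitrile, by the same solvent shifts as above, they become 38.5 kcal/mol for the 1,3-dioxolan-2-yl member and 38.5 kcal/mol for the phenoxy member, so there the two barriers are too close to rank.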